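A: Take `C/[N:5]=[CH:6]/[CH-:9][N+:2]#[C:8]c1ccc([N+](=O)[O-])cc1>>C[n:5]1[cH:6][cH:9][n:2][c:8]1-c1ccc([N+](=O)[O-])cc1`. C8-N5 has to form, joining C8, which carries the nitro-substituted aryl ring, to N5, which carries the methyl group, and in the drawing nothing is broken outright.

B: And the rest of the chain?

A: C6-N5 drops to a single bond, and C9-C6 rises to a double bond. C8-N2, drawn triple on the left, stands in the ring on the right. Leaving the nitro group aside, the reactant has a formal plus on N2 and a formal minus on C9, and the product has neither. The product carries a five-membered ring of N5, C6, C9, N2 and C8. The step drawn here, read from left to right, is a ring closure of a C-imidoyl nitrile ylide to an imidazole.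

B: Where does the geometry come from?

A: The saddle point and the minima on both sides were optimised at B3LYP-D3(BJ)/def2-SVP in the gas phase, and each further level is a single point on those geometries.

B: Then two questions are open. How high is the barrier at that level, and what do the single points give for this saddle point?

A: Energies are given in electronic energy at B3LYP-D3(BJ)/def2-SVP in the gas phase and a barrier is counted from the reactant at its lowest located minimum, unless something else is named. The calculation gives a barrier of 1.2 kcal/mol above the reactant at its lowest located minimum, in electronic energy at B3LYP-D3(BJ)/def2-SVP in the gas phase.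

B: What does B3LYP-D3(BJ)/6-31G(d) give?

A: That single point comes to a barrier of 0.8 kcal/mol above the reactant at its lowest located minimum, in electronic energy at B3LYP-D3(BJ)/6-31G(d)//B3LYP-D3(BJ)/def2-SVP in the gas phase.

B: And ωB97X-D/6-311+G(d,p)?

A: Here the computed value is a barrier of 1.0 kcal/mol above the reactant at its lowest located minimum, in electronic energy at ωB97X-D/6-311+G(d,p)//B3LYP-D3(BJ)/def2-SVP in the gas phase.

B: And ωB97X-D/def2-TZVP?

A: That one yields a barrier of 1.4 kcal/mol above the reactant at its lowest located minimum, in electronic energy at ωB97X-D/def2-TZVP//B3LYP-D3(BJ)/def2-SVP in the gas phase.

B: Now the reaction energies, in the same order.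

A: The geometry's own level has a reaction energy of -58.3 kcal/mol between the reactant and the product, each at its lowest located minimum, in electronic energy at B3LYP-D3(BJ)/def2-SVP in the gas phase. The next single point has a reaction energy of -58.6 kcal/mol between the reactant and the product, each at its lowest located minimum, in electronic energy at B3LYP-D3(BJ)/6-31G(d)//B3LYP-D3(BJ)/def2-SVP in the gas phase. The third entry is a reaction energy of -66.8 kcal/mol between the reactant and the product, each at its lowest located minimum, in electronic energy at ωB97X-D/6-311+G(d,p)//B3LYP-D3(BJ)/def2-SVP in the gas phase. The calculation closes the series with a reaction energy of -65.9 kcal/mol between the reactant and the product, each at its lowest located minimum, in electronic energy at ωB97X-D/def2-TZVP//B3LYP-D3(BJ)/def2-SVP in the gas phase.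

B: Back to the barrier. How far does each single point stand from the geometry's own level?

A: Set against B3LYP-D3(BJ)/def2-SVP, B3LYP-D3(BJ)/6-31G(d)//B3LYP-D3(BJ)/def2-SVP moves the barrier, counted from the reactant at its lowest located minimum, by 0.4 kcal/mol: the two values count as about the same; both barriers are in electronic energy in the gas phase.

B: The next one?

A: Set against B3LYP-D3(BJ)/def2-SVP, ωB97X-D/6-311+G(d,p)//B3LYP-D3(BJ)/def2-SVP moves the barrier, counted from the reactant at its lowest located minimum, by 0.2 kcal/mol: the two values count as about the same; both barriers are in electronic energy in the gas phase.

B: And the remaining one?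

A: Set against B3LYP-D3(BJ)/def2-SVP, ωB97X-D/def2-TZVP//B3LYP-D3(BJ)/def2-SVP moves the barrier, counted from the reactant at its lowest located minimum, by 0.2 kcal/mol: the two values count as about the same; both barriers are in electronic energy in the gas phase.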